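Which bonds change in `N#C[CH2:3][C:6](=O)[CH:7]=[N+:8]=[N-:1]>>N#C[CH2:3][CH:7]=[C:6]=O.[N:8]#[N:1]`, and what barrier does this step have?

The bonds to be made and broken are these: C3-C7 forms, while C3-C6 and C7-N8 break. In the reactant `N#C[CH2:3][C:6](=O)[CH:7]=[N+:8]=[N-:1]`, C6 is the carbonyl carbon, and it has three neighbours apart from hydrogen-free counting of the rest of the chain: the oxygen, the methylene carbon C3 and C7. C3 bears the cyano group, and that group stays on C3 on both sides of the arrow. C7 bears one hydrogen and the diazo unit, in which N8 is drawn with a formal positive charge and N1 with a formal negative charge. Read along the chain, the three carbons stand in the order C3, C6, C7 in the reactant and C3, C7, C6 in the ketene `N#C[CH2:3][CH:7]=[C:6]=O`. So C3 trades its bond to C6 for a bond to C7, and the methylene carbon with its cyano group ends on the former diazo carbon. N8 and N1 leave as `[N:8]#[N:1]`: N8-N1, drawn as a double bond in the reactant, is drawn as a triple bond in that product. C6 keeps its oxygen and ends with two neighbours, C7 and that oxygen, each joined to it by a double bond. C6-C7, a single bond in the reactant, rises to a double bond. C7 keeps its hydrogen. The cyano group and the carbon-oxygen double bond appear unchanged on both sides as drawn, and both products are drawn neutral, with no formal charge on N8 or N1. The path from `N#CCC(=O)C=[N+]=[N-]` to these two products passes one saddle point.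

Energies are electronic, at B3LYP-D3(BJ)/def2-SVP; the barrier is counted from the minimum at the reactant end of the path; each number in a solvent rests on single points at the gas-phase geometries and is set against the gas phase; 0.5 kcal/mol or less counts as about the same. The calculation gives this step a barrier of 47.6 kcal/mol in the gas phase. In acetonitrile the conductor-like model lowers the barrier by 1.5 kcal/mol and SMD lowers it by 1.0 kcal/mol. In toluene the conductor-like model lowers the barrier by 0.8 kcal/mol and SMD raises it by 0.3 kcal/mol: the second counts as about the same as in the gas phase. Of the two solvents in the conductor-like model, acetonitrile gives the lower barrier, by 0.7 kcal/mol. The charges are IAO charges. The labelled atoms are N1 and N8 of the diazo unit, the methylene carbon C3, the carbonyl carbon C6 and the diazo carbon C7, and the bonds that change at them are C3-C7, which forms, C3-C6 and C7-N8, which break, C6-C7, which rises to a double bond, and N8-N1, drawn double in the reactant and triple in the product. At the transition state the labelled atoms bear 0.31 e less charge, signs aside, than at the reactant end of the path. Of every 100 steps computed alike whose labelled atoms bear over 0.10 e less charge, signs aside, at the transition state, acetonitrile in the conductor-like model lowers the barrier in 31, leaves it about the same in 37 and raises it in 32: this step is one of the 31 with the lower barrier; in SMD acetonitrile lowers this step's barrier. This step's gas-phase barrier is better taken from ωB97M-V/def2-TZVP, which on the same geometries gives 37.7 kcal/mol.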